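Look at the reactant first, `C=[CH:8][CH:6](N)[CH:5](O)[CH:1]=O`, and read off what sits on each reacting atom. C1 is the carbon of the formyl group. It is bonded to C5, which bears a hydroxyl group. C5 is bonded to C6, which bears an amino group. C6 in turn holds the vinyl group through C8. Now look at the products, `N/[CH:6]=[CH:5]/O` and `C=[CH:8][CH:1]=O`. What has to happen? C5-C1 breaks. C6-C8 breaks. C1-C8 forms, so the formyl carbon ends up on the vinyl group. C5-C6 rises to a double bond, with the hydroxyl and amino groups still on its two ends. The four reacting atoms C1, C5, C6 and C8 make a ring of four atoms at the transition state, and no hydrogen moves.

What would you say from the structures alone? A forecaster tried exactly that. The forecaster reasoned that a four-centre exchange of carbon-carbon bonds should be costly. It reasoned that the amino and hydroxyl groups would feed electron density into the growing double bond, and that the formyl carbon would take it up, so the cost should be softened. The forecaster pictured the formyl carbon being captured by C8, and it thought that the vinyl group would let go of C6 only afterwards. It expected the path to run in two stages through one transition state. The forecaster judged that the two conjugated products should keep the energy change small, so it expected the transition state near the middle of the path.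

Now you can walk along the path. Two conventions come before any number: the level is B3LYP-D3(BJ)/def2-SVP in the gas phase and the energies are given in electronic energy, unless something else is named; a barrier is counted from the minimum at the reactant end of the path; and the bond orders are of Wiberg's kind, in the IAO basis.

Where do the three carbon-carbon contacts of the ring stand on the way up? The calculation gives a point there: 25% into the stretch of the path in which the bonds change, the electronic energy at B3LYP-D3(BJ)/def2-SVP in the gas phase stands at 50.6 kcal/mol above the minimum at the reactant end of the path; C1-C8 is 1.94 Å long (bond order 0.38), C5-C1 is 1.54 Å long (0.91), C6-C8 is 1.92 Å long (0.61).

How high is the top? The calculation gives a 55.1 kcal/mol barrier in electronic energy above the minimum at the reactant end of the path at B3LYP-D3(BJ)/def2-SVP in the gas phase. Right beside it stands the second level, with a 60.0 kcal/mol barrier in electronic energy above the minimum at the reactant end of the path at ωB97M-V/def2-TZVP//B3LYP-D3(BJ)/def2-SVP in the gas phase. On the height: the blind forecast of 50.0 kcal/mol for the barrier in electronic energy above the minimum at the reactant end of the path at B3LYP-D3(BJ)/def2-SVP in the gas phase came out 5.1 kcal/mol too low. And where is the top? By the calculation, the transition state lies at 35% of the stretch of the path in which the bonds change. On its position: the blind forecast that the transition state would be central holds: judged by how far the bond changes have come, the transition state is central.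

Next, keep your eye on the bond that holds the formyl carbon to the hydroxyl-bearing carbon, and set it against the other two. Beyond the top the calculation gives this point: 50% into the stretch of the path in which the bonds change, the electronic energy at B3LYP-D3(BJ)/def2-SVP in the gas phase stands at 48.1 kcal/mol above the minimum at the reactant end of the path; C1-C8 is 1.59 Å long (bond order 0.89), C5-C1 is 1.62 Å long (0.79), C6-C8 is 2.27 Å long (0.14).

Which bond is the straggler of the three? By the calculation, along the path C5-C1 lags behind C1-C8, and along the path C5-C1 lags behind C6-C8.

What about the two bonds at C8 against each other? On that sequence: the blind forecast that C1-C8 would change before C6-C8 along the path stays open: the calculation does not settle it.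

One question is left, the shape of the profile. On that: the forecast that the path would run in two stages does not hold: the path has a single stage.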